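`NC[C:1](C[CH2:7][CH2:8][OH:4])=[O:3]`

Four bonds are made or broken as drawn: C7-C1 forms, O3-H4 forms, C8-C7 breaks and O4-H4 breaks. What do the drawn structures say beyond that? The reactant `NC[C:1](C[CH2:7][CH2:8][OH:4])=[O:3]` carries a ketone at C1 and a hydroxyl group on C8, with C7 next to C8 in the chain. In the products, C8-O4 rises to a double bond and leaves as `[O:4]=[CH2:8]`, while C1-O3 drops to a single bond. C7 is joined to C1, so a three-membered carbon ring closes in `NC[C:1]1([OH:3])C[CH2:7]1`, and the former H4 now stands on O3. At the saddle point the reacting atoms form a ring of six: C1, O3, H4, O4, C8 and C7.

What has to be known before any energy can be quoted? The convention, to begin with: energies are given in electronic energy at B3LYP-D3(BJ)/def2-SVP in the gas phase, unless something else is named, and a barrier is counted from the minimum at the reactant end of the path. The saddle point and the minima on both sides were optimised there, and each other level is a single point on those structures.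

How high is the climb at the geometry's own level? The calculation gives a 63.9 kcal/mol barrier in electronic energy above the minimum at the reactant end of the path at B3LYP-D3(BJ)/def2-SVP in the gas phase. And where does the path end? The calculation gives a reaction energy of 38.4 kcal/mol in electronic energy between the minima at the two ends of the path at B3LYP-D3(BJ)/def2-SVP in the gas phase.

How far does the number depend on the dispersion term? With that term left out, the calculation gives a 65.6 kcal/mol barrier in electronic energy above the minimum at the reactant end of the path at B3LYP/def2-SVP//B3LYP-D3(BJ)/def2-SVP in the gas phase. Stated as a shift, at B3LYP-D3(BJ)/def2-SVP, in electronic energy, the D3(BJ) dispersion term lowers the barrier, counted from the minimum at the reactant end of the path, by 1.7 kcal/mol. For the ends of the path the calculation then gives a reaction energy of 37.5 kcal/mol in electronic energy between the minima at the two ends of the path at B3LYP/def2-SVP//B3LYP-D3(BJ)/def2-SVP in the gas phase.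

What happens to the barrier when both the functional and the basis set are exchanged? The next single point yields a 65.1 kcal/mol barrier in electronic energy above the minimum at the reactant end of the path at M06-2X/def2-TZVP//B3LYP-D3(BJ)/def2-SVP in the gas phase. Against the starting value, in electronic energy in the gas phase, the change from B3LYP-D3(BJ)/def2-SVP to M06-2X/def2-TZVP//B3LYP-D3(BJ)/def2-SVP raises the barrier, counted from the minimum at the reactant end of the path, by 1.3 kcal/mol. Its companion is a reaction energy of 36.1 kcal/mol in electronic energy between the minima at the two ends of the path at M06-2X/def2-TZVP//B3LYP-D3(BJ)/def2-SVP in the gas phase.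

One level remains to be asked. How high is the barrier there? The calculation gives a 67.5 kcal/mol barrier in electronic energy above the minimum at the reactant end of the path at ωB97M-V/def2-TZVP//B3LYP-D3(BJ)/def2-SVP in the gas phase. For the two ends it gives a reaction energy of 37.6 kcal/mol in electronic energy between the minima at the two ends of the path at ωB97M-V/def2-TZVP//B3LYP-D3(BJ)/def2-SVP in the gas phase. As for the shift, in electronic energy in the gas phase, the change from B3LYP-D3(BJ)/def2-SVP to ωB97M-V/def2-TZVP//B3LYP-D3(BJ)/def2-SVP raises the barrier, counted from the minimum at the reactant end of the path, by 3.7 kcal/mol.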